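The case under discussion is this substituted piperazine: `C[C@@H:3](CNC(=O)c1ccccn1)[N:2]1[CH2:4][CH2:5][N:1](c2cccc(C(F)(F)F)c2)[CH2:7][CH2:6]1` The walk along the drawing begins at the pyridine ring, whose carbon beside the ring nitrogen carries an amide carbonyl. The amide nitrogen leads through a methylene group to C3, which bears a methyl group and reaches the ring through the bond C3-N2. Two carbon bridges, C4-C5 and C6-C7, join N2 to N1, and N1 carries a phenyl ring with a trifluoromethyl group at its meta position. The moving part is the ring itself, read round as C6-C7-N1-C5-C4-N2. No bond forms or breaks: this is a piperazine ring moving out of its chair. The chair is the one in which C3 on N2 is equatorial. A neural network potential named OrbMol v2 supplied both energies and geometries. The ring starts as a chair and ends as a boat-like form.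

Working from the drawing and the motion alone, the forecaster reasoned that two nitrogens in the ring removed some of the hydrogen eclipsing of cyclohexane, which ought to place both barrier and twisted product somewhat below the all-carbon case. N1, under the pull of the electron-poor aryl ring, seemed flattened by delocalisation of its lone pair, and that shape already resembled part of the torsional path, making passage through the region around C5, C6 and C7 cheaper at little cost in conjugation. N2 was taken to stay pyramidal, with the side chain able to place its amide hydrogen near the N2 lone pair, although the pyridine nitrogen also held that hydrogen. Twisting was judged to weaken this contact a little and add a small penalty, while the methyl on C3 added some crowding against hydrogens on C4 and C6. A twist-boat, the forecaster reasoned, avoided a true flagpole clash, and N2 could invert or relax to ease what remained. The forecast therefore put the barrier slightly below that of a simple saturated ring and the product a moderate step above the chair, with a smaller barrier back.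

Numbers mean gas-phase electronic energy, measured from the first minimum, if nothing else is said. The path from the chair passes through a saddle point 6.9 kcal/mol above the start in electronic energy. The path was followed from one initial conformer. The same crossing carries a free energy barrier of 6.5 kcal/mol at 298 K (low modes after Grimme). The forecast of 9.5 kcal/mol for the barrier in electronic energy was 2.6 kcal/mol too high. The end lies 4.9 kcal/mol above the start in electronic energy. The guess for the end minus the start in electronic energy, 5.5 kcal/mol, ended up 0.6 kcal/mol too high. In free energy at 298 K, end minus start is 4.4 kcal/mol. The profile also holds a return barrier of 2.0 kcal/mol in electronic energy. The potential was fitted to ωB97M-V in def2-TZVPD. The bond angles at the two ring nitrogens trace the passage. The angle sum at N1 goes from about 345° in the chair to 358° in the transition structure and to about 360° in the boat-like form. The sum of the three bond angles at N2 moves from about 345° through 343° at the saddle to about 350°. Other ways out of this chair, and the other chair, were not computed.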